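`CC(C)O[C:5]([N-:1][N+:6]#[C:8]C)=[C:3](C)[CH3:4]`

The bonds to make and break are H4-C8 and H4-C4, in the step `CC(C)O[C:5]([N-:1][N+:6]#[C:8]C)=[C:3](C)[CH3:4]>>CC(C)O/[C:5](=[N:1]/[N:6]=[CH:8]/C)[C:3](C)=[CH2:4]`. A hydrogen leaves the methyl carbon C4, which is bonded to C3, and arrives at C8, the nitrile carbon carrying the other methyl group. Around that move, C4-C3 rises to a double bond, C3-C5 drops to a single bond, C5-N1 rises to a double bond and N6-C8 drops from a triple to a double bond. The isopropoxy group stays on C5.

The step drawn here, read from left to right, is a [1,6] shift of hydrogen from a methyl group, cis to the dipole on the far carbon of the vinyl group, to the nitrile carbon of an N-vinyl nitrile imine, giving an azine. This shift is one of two rival steps of this nitrile imine, and this calculation does not show it to beat the other, ring closure to a 4H-pyrazole; with an alkoxy group on its inner carbon the product has an azine's skeleton, but strictly it is a hydrazonate ester.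

A chemist planning around this molecule wants to know what the climb to the saddle point costs. But which number is meant when somebody says "the barrier": which kind of energy, and counted from where? How far does that choice move the figure?

The setting, unless another is named: electronic energy, ωB97M-V/def2-TZVP//B3LYP-D3(BJ)/def2-SVP, the gas phase, with a barrier measured from the reactant at its lowest located minimum. The starting figure from the calculation is a 24.0 kcal/mol barrier in electronic energy above the reactant at its lowest located minimum at ωB97M-V/def2-TZVP//B3LYP-D3(BJ)/def2-SVP in the gas phase. With zero-point energy the climb is a 21.3 kcal/mol barrier in electronic energy with zero-point energy above the reactant at its lowest located minimum at ωB97M-V/def2-TZVP//B3LYP-D3(BJ)/def2-SVP in the gas phase. As an enthalpy it is a 20.6 kcal/mol barrier in enthalpy above the reactant at its lowest located minimum at ωB97M-V/def2-TZVP//B3LYP-D3(BJ)/def2-SVP in the gas phase.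

The free energy of activation is the free-energy difference between the transition state and the reactant, the quantity that fixes the rate at a given temperature. Here the calculation has a 22.5 kcal/mol barrier in free energy (harmonic, 1 atm) above the reactant at its lowest located minimum at ωB97M-V/def2-TZVP//B3LYP-D3(BJ)/def2-SVP in the gas phase. The other standard state gives a 22.5 kcal/mol barrier in free energy (harmonic, 1 M) above the reactant at its lowest located minimum at ωB97M-V/def2-TZVP//B3LYP-D3(BJ)/def2-SVP in the gas phase. A second treatment of the low modes gives a 22.1 kcal/mol barrier in free energy (low modes after Grimme, 1 atm) above the reactant at its lowest located minimum at ωB97M-V/def2-TZVP//B3LYP-D3(BJ)/def2-SVP in the gas phase. Its companion in the other standard state is a 22.1 kcal/mol barrier in free energy (low modes after Grimme, 1 M) above the reactant at its lowest located minimum at ωB97M-V/def2-TZVP//B3LYP-D3(BJ)/def2-SVP in the gas phase.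

Where does the count begin? One molecule reacts here, with no partner to separate from. The path also has a minimum at its reactant end, and that minimum is a starting point of its own. Counted from there, the climb is a 20.5 kcal/mol barrier in electronic energy above the minimum at the reactant end of the path at ωB97M-V/def2-TZVP//B3LYP-D3(BJ)/def2-SVP in the gas phase.

Where does the step lead? The step shows a reaction energy that comes to -36.8 kcal/mol in electronic energy between the minima at the two ends of the path at ωB97M-V/def2-TZVP//B3LYP-D3(BJ)/def2-SVP in the gas phase. It also shows a reaction energy that comes to -30.6 kcal/mol in electronic energy between the minima at the two ends of the path at B3LYP-D3(BJ)/def2-SVP in the gas phase.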